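Which bonds change in the step `C=[C:2](C)[C:4](O)(C#N)[OH:1]>>N#C[C:4](O)=[O:1].C=[CH:2]C`, and what does each reacting atom bear once it is over?

As drawn, C4 of the reactant `C=[C:2](C)[C:4](O)([OH:1])C#N` carries two hydroxyl groups and a cyano group, and its fourth bond runs to C2, an alkene carbon that also bears a methyl group and a methylene end. O1 is the oxygen of one of the hydroxyl groups, and H1 is the hydrogen of that group.

A carbon-hydrogen bond forms, a carbon-carbon bond breaks, a hydrogen-oxygen bond breaks and a carbon-oxygen single bond becomes a double bond: this pattern the step shares with the other members of its class, steps that start from one molecule, all from two public data sets, all recomputed at one level. Of a structure only the changing bonds, and which of them have an atom in common, decide on membership; 10 non-hydrogen atoms is the largest member's size.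

O1 and C2 are both bonded to C4. In this step H1-O1 breaks and C2-H1 forms. C2-C4 breaks, which parts the molecule into two fragments, and C4-O1 rises to a double bond. At the saddle point the reacting atoms C2, C4, O1 and H1 form a ring of four atoms. The products are two molecules. One is `N#C[C:4](=[O:1])O`, a carboxylic acid in which C4 bears the new double bond to O1, a hydroxyl group and the cyano group. The other is propene, `C=[CH:2]C`, in which C2 bears the new bond to the former H1 alongside its methyl group and its methylene end.

The two barriers told here count from the minimum at the reactant end of the path; in this class one molecule passes through the saddle point; all at B3LYP-D3(BJ)/def2-SVP in the gas phase, the geometries and harmonic frequencies too. The energy that vibrations keep at absolute zero, the zero-point energy, differs between starting point and saddle point: that difference is added to the electronic barrier. With zero-point energy the barrier of this step reads 67.7 kcal/mol, in electronic energy 72.5 kcal/mol: they differ by the correction, -4.8 kcal/mol. 191 steps counted for the class: a median correction of -4.9 kcal/mol, four in five between -5.7 kcal/mol and -3.9 kcal/mol; this step's correction lies inside that range. For a further step of the class: its electronic barrier less 4.9 kcal/mol, margin 1.0 kcal/mol: enough in at least four of five counted steps. Here: 67.6 kcal/mol with the median correction, 67.7 kcal/mol by the calculation: 0.1 kcal/mol apart, inside the margin.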